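Notes to self, reading the drawing before anything else: `O=[c:5]1[o:1][c:4](-c2ccc(C3OCCO3)s2)[n:6][s:9]1>>O=[C:5]=[O:1].c1cc([C:4]#[N+:6][S-:9])sc1C1OCCO1`. C4 carries a thiophene ring, attached through the ring carbon next to the thiophene sulfur. The other carbon next to that sulfur carries a dioxolane ring, joined through its acetal carbon, the one between the two ring oxygens. C5 carries a carbonyl oxygen. O1, N6 and S9 carry no group beyond their ring neighbours, and no hydrogen sits on any of them. On the left stands one molecule, `O=c1oc(-c2ccc(C3OCCO3)s2)ns1`. On the right stand two: carbon dioxide, `O=C=O`, and the nitrile sulfide, `[S-][N+]#Cc1ccc(C2OCCO2)s1`.

As drawn, from left to right, this step is a loss of carbon dioxide from a 1,3,4-oxathiazol-2-one to a nitrile sulfide.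

Now the bonds, atom by atom. The heterocycle on the left is a five-membered ring. Walking round it: C5 is bonded to O1, O1 to C4, C4 to N6, N6 to S9, and S9 back to C5. Two bonds break, C4-O1 and S9-C5, and none forms. They do not share an atom: O1 ends one, C5 ends the other, and C5-O1 is the bond between them. Cutting both takes the ring apart into two fragments. One fragment holds C5, its carbonyl oxygen and O1. There C5-O1 rises to a double bond, which gives carbon dioxide with C5 in the middle. The other fragment holds C4, N6 and S9 with the thiophene still on C4. There C4-N6 rises to a triple bond, and the chain runs from the thiophene carbon through C4 and N6 to S9 at the end. S9 now has N6 as its only neighbour. As drawn, N6 bears a formal positive charge and S9 a formal negative charge, while the reactant and carbon dioxide have no formal charges. The thiophene ring and the dioxolane ring are drawn the same on both sides, and none of their bonds changes. One molecule goes to two.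

Energies are electronic, at B3LYP-D3(BJ)/def2-SVP in the gas phase, counted from the minimum at the reactant end of the path; how far a bond has come means the share made of its change in Wiberg bond order between the path's two ends. This step's barrier is 33.6 kcal/mol and its reaction energy +7.7 kcal/mol. The saddle point in numbers: C4-O1 2.04 Å (bond order 0.27) and S9-C5 2.19 Å (bond order 0.53). There the two breaking bonds have come 62% of their way on the mean; in its class, 201 steps computed alike, the median is 62% and eight of ten lie between 61% and 63%: this step lies at that median. Halved at the median of their reaction energies, +8.4 kcal/mol, these steps show a median of 62% at the saddle points of the less uphill half and of 62% in the other half: within a point of each other: in this class the two halves do not part; this step is of the less uphill half. Its class beside two others computed alike, in the order of their median reaction energies; each gives that median and the median of how far the bonds have come at the saddle points: 66 steps of the kind a 1,3-dipolar cycloaddition of a carbonyl oxide to an alkene: -52.5 kcal/mol, 21%; 153 steps of the kind a hetero-Diels-Alder reaction of a heterodiene with an alkene: -28.7 kcal/mol, 36%; this step's own class, 201 steps: +8.4 kcal/mol, 62%. Of every 100 steps of this step's class 100 have the bond in C4-O1's place further along at the saddle point, 0 the one in S9-C5's place, and in 0 the two are level or no call can be made; in this step C4-O1 is the further along. A next step of this step's class has one point to allow for around the class's median: eight of ten or more of its steps keep within that. On the same geometries the more reliable ωB97M-V/def2-TZVP gives this step a barrier of 41.8 kcal/mol and a reaction energy of +17.7 kcal/mol. At ωB97M-V/def2-TZVP the median reaction energy for this step's class would be about +17 kcal/mol in place of +8.4 kcal/mol.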